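Notes to self on the methoxy shift in `COC(=O)C=C(N)N`, going to `COC(N)(N)C=C=O`. The forecaster could see the two structures, the list of bonds that change, the level and the medium. It could see no energy, no length and no bond order from the calculation.

What the drawings say, with labels as in `C[O:1][C:7](=[O:6])[CH:3]=[C:5](N)N>>C[O:1][C:5](N)(N)[CH:3]=[C:7]=[O:6]`. O1 carries the methyl group and starts on C7, the ester carbon, which also bears O6. C7 is joined to C3, and C3 is joined to C5, the carbon with the two amino groups. In the product O1 stands on C5. C5-O1 forms. C7-O1 breaks. C5-C3 drops to a single bond, and C7-C3 rises to a double bond. The reacting atoms O1, C7, C3 and C5 make up a ring of four atoms at the transition state.

Now the forecast, retold briefly. The forecaster reasoned that the two amino groups push electron density through C3 into the ester group, and that this delocalisation would be given up once C5 becomes saturated. It reasoned, mistakenly, that C5 should be electron rich, so that the attack of an oxygen atom there would run against the polarity; in fact C5 is the electron-poor end of the double bond, and C3 the electron-rich one. The forecaster judged the ketene end to be costly next to an ester, and it thought the ring of four atoms would add to the cost. The forecaster concluded that the barrier should be high. The forecaster expected the product to lie above the reactant, so that the transition state should look like the product. It expected the new bond to O1 to be already rather short and the old bond to O1 to be clearly stretched. The forecaster assumed that the two partial bonds to a migrating oxygen should come out alike in length, with the breaking one expected to be the longer.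

Then the calculation, geometry to begin with. The calculation gives C7-O1 measuring 1.38 Å at the reactant end of the path for the old bond in the starting ester. At the saddle point it gives C5-O1 at 1.79 Å and C7-O1 at 1.90 Å at the transition state. Once the shift is over it gives C5-O1 measuring 1.46 Å at the product end of the path. On the course of the path, along the path the bonds change in one stage.

For the electronic side a convention is needed: the charges are IAO charges and the bond orders are of Wiberg's kind, in the IAO basis, at B3LYP-D3(BJ)/def2-SVP. The calculation gives a bond order of 0.48 for C5-O1 at the transition state and a bond order of 0.35 for C7-O1. In the carbon chain it gives a bond order of 1.00 for C5-C3 and a bond order of 1.56 for C7-C3. For the two bonds to O1 as a pair, on average the two forming and breaking bonds stand at 60% of their change in bond order. The calculation also gives a synchronicity of 0.92 at the transition state. On the charges, C5 starts with a charge of 0.28 e on C5 at the reactant end of the path, and O1 with a charge of -0.37 e on O1. At the saddle point the calculation gives a charge of 0.40 e on C5 at the transition state and a charge of -0.46 e on O1.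

How high is the climb? The convention comes before any value: energies are given in electronic energy at ωB97M-V/def2-TZVP//B3LYP-D3(BJ)/def2-SVP in the gas phase, unless something else is named, and a barrier is counted from the minimum at the reactant end of the path. The calculation gives a 49.1 kcal/mol barrier in electronic energy above the minimum at the reactant end of the path at ωB97M-V/def2-TZVP//B3LYP-D3(BJ)/def2-SVP in the gas phase. Across the functionals, on this one geometry the barrier in electronic energy above the minimum at the reactant end of the path in the gas phase comes to 49.6 kcal/mol at B3LYP-D3(BJ)/def2-SVP, 52.6 kcal/mol at M06-2X/def2-TZVP and 49.1 kcal/mol at ωB97M-V/def2-TZVP. For the step as a whole the calculation gives a reaction energy of 34.9 kcal/mol in electronic energy between the minima at the two ends of the path at ωB97M-V/def2-TZVP//B3LYP-D3(BJ)/def2-SVP in the gas phase.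

Item by item, for my calibration. On the barrier: the blind forecast of 48.0 kcal/mol for the barrier in electronic energy above the minimum at the reactant end of the path at ωB97M-V/def2-TZVP//B3LYP-D3(BJ)/def2-SVP in the gas phase came out 1.1 kcal/mol too low, which counts as a hit. On the position of the transition state: the blind forecast that the transition state would be late holds: the transition state is late. On the forming bond: the blind forecast of 1.85 Å for C5-O1 at the transition state came out 0.06 Å too long, which counts as a hit. On the breaking bond: the forecast of 2.00 Å for C7-O1 came out 0.10 Å too long, which counts as a hit.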